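What does this beta-lactone give when it comes apart, and what margin do I keep on a further step of its kind?

Start with the groups on the reacting atoms, in the step as drawn: `CC[C@@:4]1(C(C)(C)C)[CH2:2][C:8](=O)[O:1]1>>CC[C:4](C(C)(C)C)=[O:1].O=[C:8]=[CH2:2]`. C4 carries an ethyl group and a tert-butyl group, C2 carries two hydrogens, and C8 carries a carbonyl oxygen. The step drawn here, read from left to right, is a [2+2] cycloreversion of a beta-lactone to a ketene and a carbonyl compound.

The left side is one molecule, `CC[C@@:4]1(C(C)(C)C)[CH2:2][C:8](=O)[O:1]1`, with a four-membered ring. In that ring, O1 is bonded to C4 and to C8, and C2 is bonded to C4 and to C8. The right side holds two molecules. The first, `CC[C:4](=[O:1])C(C)(C)C`, is ethyl tert-butyl ketone, with C4 as its carbonyl carbon and O1 as its carbonyl oxygen. The second, `[CH2:2]=[C:8]=O`, is ketene, in which C8 is the central carbon and C2 is the methylene end.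

Two ring bonds break, C2-C4 and O1-C8. C4-O1 rises to a double bond, and C2-C8 rises to a double bond. On the left, C4 bears four different groups and is drawn as a stereocentre; on the right, it has three partners and is no stereocentre.

Both levels are run on one set of geometries, from B3LYP-D3(BJ)/def2-SVP; electronic energies in the gas phase are used throughout; reaction energies are differences between the separate, relaxed molecules of the two sides.

For this step the calculation gives a reaction energy of 26.5 kcal/mol at B3LYP-D3(BJ)/def2-SVP and of 20.3 kcal/mol at B3LYP-D3(BJ)/def2-TZVP; that is a shift of -6.2 kcal/mol.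

Over 167 counted steps of this class, the shift has its median at -5.9 kcal/mol; -7.3 kcal/mol to -5.4 kcal/mol holds eight of ten; this step, one of those counted, lies inside that span.

On a further step of the class, the estimate of the reaction energy at B3LYP-D3(BJ)/def2-TZVP is the value at B3LYP-D3(BJ)/def2-SVP less 5.9 kcal/mol, with a margin of 1.4 kcal/mol (how far that span reaches from its median); that margin is on the change of level alone.

On this step: 26.5 kcal/mol less 5.9 kcal/mol gives 20.6 kcal/mol, against 20.3 kcal/mol at B3LYP-D3(BJ)/def2-TZVP, 0.3 kcal/mol away, inside the margin. This step's reaction energy is better taken from ωB97M-V/def2-TZVP, which on the same geometries gives +27.3 kcal/mol.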